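Start with what the drawing tells you: `C/[N:2]=[CH:5]/[O:8][C:4](=O)c1ccc(C(F)(F)F)cc1>>C[N:2]([CH:5]=[O:8])[C:4](=O)c1ccc(C(F)(F)F)cc1`. On the left, N2 carries a methyl group and a double bond to C5. C5 bears one hydrogen and is joined to O8. O8 is also bonded to C4, a carbonyl carbon attached to a benzene ring with a trifluoromethyl group on it. What has to happen to reach the right side? Look at C4: it sits on O8 on the left and on N2 on the right. So N2-C4 forms and O8-C4 breaks. C5-O8 rises to a double bond, and C5-N2 drops to a single bond.

As drawn, from left to right, this step is a Mumm rearrangement.

The saddle point and the minima on both sides were optimised at B3LYP-D3(BJ)/def2-SVP, and every other level you meet today is a single point on those geometries. What is open? How high is the barrier at each level, what is the reaction energy, and how far do the numbers differ from level to level?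

Now to the energies: the level is B3LYP-D3(BJ)/def2-SVP in the gas phase and the energies are given in electronic energy, unless something else is named; a barrier is counted from the reactant at its lowest located minimum. How high is the barrier at the geometry's own level? The calculation has a barrier in electronic energy above the reactant at its lowest located minimum at B3LYP-D3(BJ)/def2-SVP in the gas phase that comes to 22.4 kcal/mol. And the step as a whole? For that you have a reaction energy in electronic energy between the separate, relaxed molecules of the two sides at B3LYP-D3(BJ)/def2-SVP in the gas phase that comes to -19.2 kcal/mol.

Take next the level that differs from this one in its basis set alone. What do you get for the barrier? You get a barrier in electronic energy above the reactant at its lowest located minimum at B3LYP-D3(BJ)/6-31G(d)//B3LYP-D3(BJ)/def2-SVP in the gas phase that comes to 22.3 kcal/mol. Beside it stands a reaction energy in electronic energy between the separate, relaxed molecules of the two sides at B3LYP-D3(BJ)/6-31G(d)//B3LYP-D3(BJ)/def2-SVP in the gas phase that comes to -18.1 kcal/mol. Set against B3LYP-D3(BJ)/def2-SVP, B3LYP-D3(BJ)/6-31G(d)//B3LYP-D3(BJ)/def2-SVP moves the barrier, counted from the reactant at its lowest located minimum, by 0.1 kcal/mol, which counts as about the same, both in electronic energy in the gas phase.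

On to a second functional, taken with two basis sets. What comes out with the first of them? Here you find a barrier in electronic energy above the reactant at its lowest located minimum at ωB97X-D/def2-SVP//B3LYP-D3(BJ)/def2-SVP in the gas phase that comes to 24.6 kcal/mol. The two sides are separated by a reaction energy in electronic energy between the separate, relaxed molecules of the two sides at ωB97X-D/def2-SVP//B3LYP-D3(BJ)/def2-SVP in the gas phase that comes to -20.3 kcal/mol. Set against B3LYP-D3(BJ)/def2-SVP, ωB97X-D/def2-SVP//B3LYP-D3(BJ)/def2-SVP raises the barrier, counted from the reactant at its lowest located minimum, by 2.1 kcal/mol, both in electronic energy in the gas phase.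

And with the second basis set? You now read a barrier in electronic energy above the reactant at its lowest located minimum at ωB97X-D/6-311+G(d,p)//B3LYP-D3(BJ)/def2-SVP in the gas phase that comes to 23.9 kcal/mol. For the two sides the calculation has a reaction energy in electronic energy between the separate, relaxed molecules of the two sides at ωB97X-D/6-311+G(d,p)//B3LYP-D3(BJ)/def2-SVP in the gas phase that comes to -20.1 kcal/mol. Set against B3LYP-D3(BJ)/def2-SVP, ωB97X-D/6-311+G(d,p)//B3LYP-D3(BJ)/def2-SVP raises the barrier, counted from the reactant at its lowest located minimum, by 1.4 kcal/mol, both in electronic energy in the gas phase.

One level remains, with a third functional. What does it give? The saddle point there carries a barrier in electronic energy above the reactant at its lowest located minimum at M06-2X/def2-TZVP//B3LYP-D3(BJ)/def2-SVP in the gas phase that comes to 27.0 kcal/mol. The step as a whole comes with a reaction energy in electronic energy between the separate, relaxed molecules of the two sides at M06-2X/def2-TZVP//B3LYP-D3(BJ)/def2-SVP in the gas phase that comes to -16.9 kcal/mol. Set against B3LYP-D3(BJ)/def2-SVP, M06-2X/def2-TZVP//B3LYP-D3(BJ)/def2-SVP raises the barrier, counted from the reactant at its lowest located minimum, by 4.6 kcal/mol, both in electronic energy in the gas phase.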